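`CO/[C:2](=[N:5]\C)[N-:9][N+:4]#[C:7]c1ccc(C(F)(F)F)cc1`

A methyl group sits on N5, a para-(trifluoromethyl)phenyl ring on C7 and a methoxy group on C2, the carbon bonded to N5, in the reaction `CO/[C:2](=[N:5]\C)[N-:9][N+:4]#[C:7]c1ccc(C(F)(F)F)cc1>>CO[c:2]1[n:5](C)[c:7](-c2ccc(C(F)(F)F)cc2)[n:4][n:9]1`.

As drawn, from left to right, this step is a ring closure of an N-imidoyl nitrile imine to a 4H-1,2,4-triazole.

What is the molecule on the left? It is an open chain in which N5, C2, N9, N4 and C7 stand in that sequence, with N5 and C7 at its two ends. N9 carries a formal negative charge and N4 a formal positive charge, and the molecule as a whole is neutral.

What is the molecule on the right? The same five atoms now make up a five-membered ring of two carbons and three nitrogens, and no atom in it carries a formal charge.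

Which bond is new, and which is gone? C7-N5 forms and joins the two ends of the chain. It is the one new connection between atoms in the drawing, and no connection between two atoms is gone.

What becomes of the bonds that were already there? C2-N5, double on the left, drops to a single bond. N9-C2 rises to a double bond. C7-N4, triple on the left, is double on the right.

Where do the groups end up? C7 bears the aryl ring and N5 bears the methyl group, so these two groups stand on adjacent ring atoms.

Both reaction energies are differences between the reactant and the product, each at its lowest located minimum, product side less reactant side; energies, geometries and harmonic frequencies alike come from B3LYP-D3(BJ)/def2-SVP, gas phase; in this class one molecule becomes another.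

This step's reaction energy: -51.4 kcal/mol in electronic energy, -48.9 kcal/mol with zero-point energy; the correction is +2.5 kcal/mol.

Every vibration keeps some energy even at absolute zero, its zero-point energy, and the correction is the change of that energy; the number of molecules stays the same, so no free motion is traded for vibration: the correction comes from vibrations that have grown stiffer or softer.

Across all classes, over 17,607 computed steps in which one molecule becomes another (none larger than 26 non-hydrogen atoms), 0.0 kcal/mol is the median correction, and from -0.9 kcal/mol to +1.9 kcal/mol lie four in five; without a class to go by, the rule by the count of molecules gives the estimate: the electronic reaction energy itself, with a margin of 1.9 kcal/mol.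

Narrowed to this class (65 counted steps) the median correction is +2.4 kcal/mol and four in five fall between +2.1 kcal/mol and +2.7 kcal/mol; this step's own correction lies inside that range.

The class's rule gives a further step's reaction energy with zero-point energy as its electronic reaction energy plus 2.4 kcal/mol, and its margin is 0.3 kcal/mol (how far that range reaches from its median: at least four in five of the counted steps stay within that margin); neither margin says how accurate a reaction energy is at this level: each measures the spread of the correction.

This step by the count of molecules: -51.4 kcal/mol unchanged, against -48.9 kcal/mol from the calculation, a gap of 2.5 kcal/mol, outside the count's margin of 1.9 kcal/mol.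

The class's rule on this step: -51.4 kcal/mol plus 2.4 kcal/mol gives -49.0 kcal/mol, which lies 0.1 kcal/mol from the computed -48.9 kcal/mol, inside the class's margin of 0.3 kcal/mol; on this step the class's rule is the closer of the two. With the geometries unchanged, a better level, ωB97M-V/def2-TZVP, gives this step an electronic reaction energy of -59.3 kcal/mol.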